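The step as drawn: `c1(CN(C)c2nc3c(nc(N)nc3[n:5]c2)N)cccc(c1)Br.O=C(NC)[CH2:4][Cl:7]>>CNC([CH2:4][n+:5]1c2c(c(N)nc(N)n2)nc(N(C)Cc2cccc(Br)c2)c1)=O.[Cl-:7]`. I begin at the two reacting atoms. C4 is a methylene carbon. It carries Cl7 and sits next to the amide carbonyl of the chloroacetamide. N5 is a ring nitrogen of the substrate. Its neighbours are a ring carbon bearing hydrogen and a ring-fusion carbon. A tertiary amino group, with a methyl and a bromobenzyl on it, stands one carbon beyond that hydrogen-bearing carbon. Two primary amino groups sit on the other ring.

In kind, the step is an SN2 attack on an alkyl halide by the ring nitrogen of a pyridine-type ring.

N5-C4 forms and C4-Cl7 breaks. Two neutral molecules stand on the left. A cation and chloride stand on the right.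

What would one expect from this? The forecaster reasoned that separating charge between two neutral partners would be costly. It argued that the amino groups would feed electron density into the rings and make N5 a better donor. It thought that the carbonyl would activate C4 for attack. It judged that a ring nitrogen would be a weaker nucleophile than an aliphatic amine. It concluded that these helps would offset part of the cost. The forecaster pictured a late transition state, with C4-Cl7 stretched and N5-C4 partly formed.

Now I go to the saddle point and take the lengths. The optimised structure shows lengths of 1.94 Å for N5-C4 and 2.37 Å for C4-Cl7 at the transition state. For scale I set two other pictures beside these: a C4-Cl7 distance of 1.79 Å at the start of the path and an N5-C4 distance of 1.47 Å at the path's product end.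

The forming bond comes up now. The blind guess of 1.98 Å for N5-C4 at the saddle point turned out 0.04 Å too long. Then C4-Cl7. The forecast of 2.35 Å for C4-Cl7 came out 0.02 Å too short.

How far has each bond changed? Wiberg bond orders and charges are from GFN2-xTB. The saddle point carries a bond order of 0.41 for N5-C4 in the transition state and a bond order of 0.43 for C4-Cl7.

Which partner gives electrons? The substrate has given up charge at the transition state, and the chloroacetamide has taken up charge at the transition state.

Last question: how high is the step?

OrbMol v2 (a neural network potential) provided both energies and geometries.

Barriers count from the partners' complex, in gas-phase electronic energy, save where noted. I commit to the number: this step carries a 38.3 kcal/mol barrier. The blind forecast of 24.0 kcal/mol for the barrier lay 14.3 kcal/mol too low. The path was followed from one initial conformer. The potential imitates ωB97M-V in def2-TZVPD.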